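Question: for the fragmentation `[H]/N=[C:9](N)\[CH:5]=[C:3](\C)[C:1](C)=O>>[H]/N=[C:9](/N)[C:1](C)=O.C[C:3]#[CH:5]`, which bonds change, how far has each changed at the saddle point, and what does the step cost in energy?

The bonds change within a ring of four atoms, C1, C3, C5 and C9. In the reactant `[H]/N=[C:9](N)\[CH:5]=[C:3](\C)[C:1](C)=O` three of its sides are bonds as drawn: C1-C3, C3-C5 and C9-C5. The fourth side, C1-C9, is open. C1 is the carbonyl carbon of an acetyl group. C3 is an alkene carbon that bears a methyl group and C1. C5 is the other alkene carbon, with one hydrogen. C9 is the amidine carbon, which holds an imine nitrogen and an amino group.

Set beside this the products, `[H]/N=[C:9](/N)[C:1](C)=O` and `C[C:3]#[CH:5]`. C1-C9 forms, so the acetyl carbon is now bonded directly to the amidine carbon. C1-C3 breaks and C9-C5 breaks, so the two alkene carbons are released as propyne, in which they are joined by a triple bond as drawn. One bond forms and two break.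

Three questions arise. How long are the three bonds at the saddle point? Which of the two breaking bonds has changed further there? How much multiple-bond character has the alkene unit taken on?

Bond orders (Wiberg, IAO basis) and IAO charges are ours, at B3LYP-D3(BJ)/def2-SVP on the geometries of the RGD1 data set. The saddle point and the energies are that set's own: electronic energies at B3LYP-D3/TZVP in the gas phase, each side as the set optimised it, each molecule on its own. The set assigned the saddle point to this reaction with a trained classifier, and it reports no path followed from it at a DFT level.

On the geometry, the optimised saddle point has 1.84 Å for C1-C9 and 1.64 Å for C1-C3 and 2.15 Å for C9-C5 at the transition state. For the two breaking bonds the bond orders speak: the bond order of C1-C3 at the transition state, 0.69, is larger than that of C9-C5, 0.26. As shares of the whole change, C9-C5 has made 74% of its change in bond order at the transition state, and C1-C3 has made 29% of its change in bond order. The comparison between the breaking bonds is then plain: C9-C5 is further along than C1-C3 at the transition state. For the new bond, C1-C9 has made 59% of its change in bond order at the transition state, and C1-C9 is further along than C1-C3 at the transition state. The carbon pair that becomes propyne appears as C3-C5 with a bond order of 2.08 at the transition state.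

Where does the saddle point stand between the two sides? Over the ring, on average the three forming and breaking bonds stand at 54% of their change in bond order, and the transition state is central.

How high is the barrier? The computed answer is a 96.0 kcal/mol barrier above the reactant. How do the two sides compare? The step comes with a 34.0 kcal/mol reaction energy. The back reaction, in which propyne is inserted between C1 and C9, has a reverse barrier above the separate products that comes to 62.0 kcal/mol.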